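`C[CH:2](N)[CH2:5][C:3](N)=O`

An amino group, a methyl group and the hydrogen H2 sit on C2, and the methylene carbon C5 links C2 to C3, the carbonyl carbon of a primary amide group, in the reaction `C[CH:2](N)[CH2:5][C:3](N)=O>>C[C:2](N)=[CH2:5].N[CH:3]=O`. What changes in this step is this: a carbon-hydrogen bond forms, a carbon-carbon bond breaks, a carbon-hydrogen bond breaks and a carbon-carbon single bond becomes a double bond; the class of this step holds steps that start from one molecule, taken from two public data sets and computed anew, that share one pattern of such changes with it. Of a structure only the changing bonds, and which of them have an atom in common, decide on membership; 10 non-hydrogen atoms is the largest member's size. The reactant `C[CH:2](N)[CH2:5][C:3](N)=O` is a single neutral open-chain molecule: a primary amide whose chain carries an amino group on the carbon next to the methylene. H2 is the only hydrogen on C2, C5 carries two hydrogens and no other group, and C3 bears the carbonyl oxygen and the amide nitrogen. C2 and C3 are not bonded to each other, but each is bonded to C5. H2 crosses between these two carbons: the C2-H2 bond breaks and the C3-H2 bond forms. The C5-C3 bond breaks in the same step, which splits the one molecule into two. At the saddle point C2, C5, C3 and H2 form a ring of four atoms. The new C2-C5 double bond makes the first product the enamine `[CH2:5]=[C:2](C)N`, with the amino and methyl groups on C2 and a methylene end at C5. The second product is formamide `N[CH:3]=O`, in which C3 now bears the former H2. Counted from the minimum at the reactant end of the path: electronic energies, gas phase, geometries from B3LYP-D3(BJ)/def2-SVP throughout. This step's barrier reads 74.0 kcal/mol at B3LYP-D3(BJ)/def2-SVP and 77.5 kcal/mol at ωB97M-V/def2-TZVP, a move by +3.5 kcal/mol. Among the 309 steps of its class computed alike the median move is +2.7 kcal/mol; between +0.1 kcal/mol and +5.4 kcal/mol lie eight of ten: this step lies inside that span. The barrier at ωB97M-V/def2-TZVP of a next step computed alike is estimated by its barrier at B3LYP-D3(BJ)/def2-SVP with the class's median added, give or take 2.7 kcal/mol: of the steps counted, eight of ten or more bear that out. With nothing added this step's barriers at B3LYP-D3(BJ)/def2-SVP and at ωB97M-V/def2-TZVP lie 3.5 kcal/mol apart; the sum with the median, 76.7 kcal/mol, is 0.8 kcal/mol off, within the allowance. The 309 steps counted include this step.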